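The bonds to be broken can be read from the reaction as drawn, `O=[C:7]1[NH:4][CH:2](O)[CH2:3]1>>O[CH:2]=[CH2:3].O=[C:7]=[NH:4]`: C3-C7 and C2-N4 have to break in this step, and the other two bonds of the ring stay in place. The steps of its class are taken from two public data sets and computed anew: those in which the same pattern of bonds between the same elements forms, breaks and changes in order.

The reactant `O=[C:7]1[CH2:3][CH:2](O)[NH:4]1` is a four-membered cyclic amide with a hydroxyl group on its ring. The ring runs from the carbonyl carbon C7 to the nitrogen N4, on to C2 and C3, and back to C7. The two bonds that break share no atom, and each of the four ring atoms is an end of one of them. No bond forms between atoms that start apart. C7 carries the carbonyl oxygen and bears no hydrogen. N4 carries one hydrogen, C2 carries the hydroxyl group and one hydrogen, and C3 is a methylene group with two hydrogens. Each of these hydrogens stays on its atom in the drawn structures, and no other group is attached to the ring.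

The step gives two molecules from one, `[CH2:3]=[CH:2]O` and `[NH:4]=[C:7]=O`. The first is vinyl alcohol and the second is isocyanic acid. C2-C3 rises to a double bond in the vinyl alcohol, where C3 is now a methylene end and C2 still bears the hydroxyl group. N4-C7 rises to a double bond in the isocyanic acid, where C7 now has a double bond on each side, one to N4 and one to its oxygen. At the saddle point the reacting atoms C2, C3, N4 and C7 form a ring of four atoms.

Geometries from B3LYP-D3(BJ)/def2-SVP; on them electronic energies in the gas phase, barriers from the minimum at the reactant end of the path. The barrier of this step: 41.1 kcal/mol at B3LYP/def2-SVP; 40.8 kcal/mol at B3LYP-D3(BJ)/def2-SVP; the move, -0.3 kcal/mol. That move has a median of -0.5 kcal/mol in its class (85 steps computed alike) and runs from -0.8 kcal/mol to +0.1 kcal/mol in eight of ten: this step lies inside that span. Between B3LYP/def2-SVP and B3LYP-D3(BJ)/def2-SVP the class's median move is small, -0.5 kcal/mol: on a next step of this class computed alike it is the allowance that counts: 0.6 kcal/mol around the barrier at B3LYP/def2-SVP with the median added, as in eight of ten or more of these steps. For this step the sum is 40.6 kcal/mol and the barrier at B3LYP-D3(BJ)/def2-SVP 40.8 kcal/mol: 0.2 kcal/mol apart, within the allowance; with nothing added the two barriers lie 0.3 kcal/mol apart; this step is itself among the 85 steps counted.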